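Read from the drawn structures, `C[C:1]#[N+:9][O-:4]` carries a methyl group on C1, which is triply bonded to the positively charged N9, and N9 bears the negatively charged O4. In `CO/[CH:5]=[CH:6]/C=O` the methoxy group sits on C5 and the aldehyde group on C6, across the double bond C6-C5. The product `CO[C@H:5]1[O:4][N:9]=[C:1](C)[C@@H:6]1C=O` is a five-membered heterocycle that keeps the methyl group on C1, the methoxy group on C5 and the aldehyde group on C6. To reach it, C1-C6 forms and O4-C5 forms. C1-N9 drops to a double bond and C6-C5 drops to a single bond. At the saddle point the reacting atoms form a ring of five atoms, and the aldehyde carbonyl group is s-trans to the reacting double bond beside it.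

How high is the barrier for this ring closure, and how far does the answer depend on the level at which the energy is evaluated? On conventions, what follows is electronic energy at B3LYP-D3(BJ)/def2-SVP in the gas phase wherever nothing else is named, with each barrier counted from the separated molecules. At the level of the geometries themselves the calculation finds a barrier of 6.9 kcal/mol in electronic energy above the separated molecules at B3LYP-D3(BJ)/def2-SVP in the gas phase, alongside a reaction energy of -36.3 kcal/mol in electronic energy between the separate, relaxed molecules of the two sides at B3LYP-D3(BJ)/def2-SVP in the gas phase.

What does the same approach give with the dispersion term removed? On the same geometries the outcome is a barrier of 13.5 kcal/mol in electronic energy above the separated molecules at B3LYP/def2-SVP//B3LYP-D3(BJ)/def2-SVP in the gas phase. Stated as a difference, at B3LYP-D3(BJ)/def2-SVP, in electronic energy, the D3(BJ) dispersion term lowers the barrier, counted from the separated molecules, by 6.6 kcal/mol.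

Next comes the other basis set with the dispersion term retained, for which the computed value is a barrier of 5.5 kcal/mol in electronic energy above the separated molecules at B3LYP-D3(BJ)/6-31G(d)//B3LYP-D3(BJ)/def2-SVP in the gas phase. Here, set against B3LYP-D3(BJ)/def2-SVP, B3LYP-D3(BJ)/6-31G(d)//B3LYP-D3(BJ)/def2-SVP lowers the barrier, counted from the separated molecules, by 1.3 kcal/mol, both in electronic energy in the gas phase.

The remaining levels are taken by name. For the next one, the result is a barrier of 9.4 kcal/mol in electronic energy above the separated molecules at PBE0-D3(BJ)/def2-TZVP//B3LYP-D3(BJ)/def2-SVP in the gas phase, and set against B3LYP-D3(BJ)/def2-SVP, PBE0-D3(BJ)/def2-TZVP//B3LYP-D3(BJ)/def2-SVP raises the barrier, counted from the separated molecules, by 2.6 kcal/mol, both in electronic energy in the gas phase. Then follows a barrier of 10.6 kcal/mol in electronic energy above the separated molecules at ωB97X-D/def2-SVP//B3LYP-D3(BJ)/def2-SVP in the gas phase; set against B3LYP-D3(BJ)/def2-SVP, ωB97X-D/def2-SVP//B3LYP-D3(BJ)/def2-SVP raises the barrier, counted from the separated molecules, by 3.8 kcal/mol, both in electronic energy in the gas phase. The final entry, again on those geometries, is a barrier of 10.7 kcal/mol in electronic energy above the separated molecules at ωB97M-V/def2-TZVP//B3LYP-D3(BJ)/def2-SVP in the gas phase, and set against B3LYP-D3(BJ)/def2-SVP, ωB97M-V/def2-TZVP//B3LYP-D3(BJ)/def2-SVP raises the barrier, counted from the separated molecules, by 3.8 kcal/mol, both in electronic energy in the gas phase. Outside that comparison, ωB97M-V/def2-TZVP, which benchmarks usually find more accurate, gives this step a reaction energy of -44.2 kcal/mol on the same geometries.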